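`C[Se@@:3](=[O:8])[C@@:9](C)(C=O)[CH3:5]`

What happens to the barrier of an elimination at selenium when the group on C9 is changed from 4-nitrophenyl to formyl?

The formyl member is drawn as `C[Se@@:3](=[O:8])[C@@:9](C)(C=O)[CH3:5]>>C[Se:3][OH:8].C[C:9](C=O)=[CH2:5]`, and the 4-nitrophenyl member as `C[Se@:3](=[O:8])[C@:9](C)(c1ccc([N+](=O)[O-])cc1)[CH3:5]>>C[Se:3][OH:8].C[C:9](c1ccc([N+](=O)[O-])cc1)=[CH2:5]`. In both, the oxygen O8 on Se3 takes H5 from C5: H5-O8 forms, H5-C5 breaks and C9-Se3 breaks. The reacting atoms form a ring of five atoms at the transition state. Se3-O8 drops to a single bond and C5-C9 rises to a double bond. In the formyl member the products are `C[Se]O` and `C=C(C)C=O`.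

Where does the change sit? The formyl or 4-nitrophenyl group stands on C9 itself, an atom whose bond to selenium breaks in this step and which is joined to C5, the carbon that gives up H5. Nothing else differs between the two.

Three questions are open. Does the barrier respond to the change? Does the transition state respond, at C9-Se3 and then at the two bonds of H5? Where does the step end?

The barrier comes first. Barriers are counted from the reactant at its lowest located minimum; unless something else is named they are given in electronic energy, in the gas phase, at ωB97M-V/def2-TZVP//B3LYP-D3(BJ)/def2-SVP. In the calculation, from the 4-nitrophenyl member to the formyl member the barrier in electronic energy above the reactant at its lowest located minimum at ωB97M-V/def2-TZVP//B3LYP-D3(BJ)/def2-SVP in the gas phase goes down by 1.9 kcal/mol, from 24.5 kcal/mol to 22.6 kcal/mol.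

Now the transition states, starting with the bond on the changed atom, C9-Se3, and going on to H5-C5 and H5-O8. By bond order is meant the Wiberg bond order in the IAO basis, at B3LYP-D3(BJ)/def2-SVP. How far has each of these bonds come in either member, and how evenly? The two members are about the same in the mean share of their change in bond order that the three forming and breaking bonds have made, the share of its change in bond order that H5-O8 has made, the share of its change in bond order that H5-C5 has made, the share of its change in bond order that C9-Se3 has made and the synchronicity, all at the transition state.

Where on the path do the two saddle points stand? The transition state is central in both members.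

Within each member, which of the two bonds at H5 has come further? At the transition state of the formyl member, H5-C5 and H5-O8 are about equally far along, and at the transition state of the 4-nitrophenyl member, H5-C5 and H5-O8 are about equally far along.

What remains is the end of the step, the separate products set against the reactant. The reaction energy in electronic energy between the separate, relaxed molecules of the two sides at ωB97M-V/def2-TZVP//B3LYP-D3(BJ)/def2-SVP in the gas phase for the formyl member, -1.2 kcal/mol, is lower than that for the 4-nitrophenyl member, 1.7 kcal/mol.

For the method that supplied the geometries, the barrier in electronic energy above the reactant at its lowest located minimum at B3LYP-D3(BJ)/def2-SVP in the gas phase for the 4-nitrophenyl member, 14.1 kcal/mol, and that for the formyl member, 13.3 kcal/mol, are about the same.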